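On seeing `[C@@:9]([CH2:2]C[C@@H]1[C@](C)(O)CC[C@@H]2[C@]1(C)CCCC2(C)C)([O:4][C:5](C)=[O:3])(/C=C/c1ccc(cc1)Cl)C>>[C:5](=[O:4])([OH:3])C.C[C@]1(CC[C@@H]2[C@@](CCCC2(C)C)(C)[C@@H]1C/[CH:2]=[C:9](C)\C=C\c1ccc(cc1)Cl)O`, the forecaster reasoned that the carbonyl oxygen O3 should reach back and take H2 from C2. As drawn, the step is a loss of acetic acid from an acetate. In the reactant, C9 carries O4 of the acetate, a methyl group and the chlorophenyl-substituted alkene, and the neighbouring C2 carries H2. The remainder of the reactant is a fused pair of six-membered rings with a tertiary hydroxyl group, and none of its ring atoms bears a label. In the products, O3-H2 forms, C2-H2 breaks and O4-C9 breaks. C9-C2 turns into a double bond, C5-O3 turns into a single bond and C5-O4 becomes a double bond.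

The forecaster assumed a concerted step with the carbon-oxygen bond running well ahead of proton transfer. The forecaster reasoned that a tertiary allylic C9 should carry developing positive charge, and that the neighbouring alkene should spread it into the chlorophenyl ring. The transition state was thought to be ion-pair-like, with an acetate-like unit over a delocalized cation. O4-C9 was expected to be very stretched and longer than in a simple tertiary acetate because the cation-like fragment should be so well stabilized. The forecaster reasoned that the acetate-like oxygen should be a strong base toward the acidic carbon next to the cationic centre. H2 should therefore be roughly shared between C2 and O3. The forecaster argued that extended conjugation at the breaking carbon should bring the barrier under that of a tertiary acetate. Conjugation in the product diene should help as well. Charge separation should get no help in the gas phase. The forecaster expected entropy to change the free energy barrier only slightly, since the cyclic transition state should freeze some rotors while the loosened bond should give back some freedom.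

A neural network potential named OrbMol v2 provided the coordinates and energies. The potential was built to copy ωB97M-V/def2-TZVPD. A small network taught on like steps at the potential's target DFT level adjusted the electronic energies and left the geometries unchanged. Barriers count from the minimum on the reactant side, in gas-phase free energy (1 atm, 298 K, low modes after Grimme). The computation gives an activation barrier of 36.6 kcal/mol. The blind guess of 32.0 kcal/mol for the barrier lies 4.6 kcal/mol under the calculated value. For the overall step there is a reaction energy that comes to 0.3 kcal/mol, from start to end of the path, the products staying together as one complex. The barrier is that of one initial conformer.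

Now the bonds at the saddle point. The bond orders are Wiberg's, taken from GFN2-xTB. The two carbon-oxygen bonds at C5 appear with a bond order of 1.39 for C5-O3 at the saddle and a bond order of 1.54 for C5-O4. Between the two alkene carbons of the diene the computed structure shows a bond order of 1.27 for C9-C2. The three bonds that form or break carry a bond order of 0.09 for O4-C9, a bond order of 0.61 for C2-H2 and a bond order of 0.20 for O3-H2.

The lengths complete the picture. The acetate oxygen sits on C9 in the reactant with an O4-C9 distance of 1.46 Å in the path's first minimum, and the saddle point has O4-C9 of length 2.42 Å at the saddle. The forecast of 2.45 Å for O4-C9 is 0.03 Å longer than the calculated value. The hydrogen on C2 shows a C2-H2 distance of 1.09 Å in the path's first minimum, and the saddle point has a C2-H2 length of 1.19 Å in the transition structure. The acid in the products has O3-H2 of length 0.98 Å at the product end of the path, and the saddle point has O3-H2 at 1.55 Å in the transition structure. The forecast of 1.33 Å for O3-H2 is 0.22 Å shorter than the calculated value. The correction enters the electronic energy only, and the thermal terms are the potential's own.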